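The reaction `C[C:4]1(C)N[C:7](N)=[N:3][C:9]1=O>>C[C:4]1(C)N[C:7]1(N)[N:3]=[C:9]=O` requires one new bond and one broken bond: C4-C9 breaks and C4-C7 forms. What is called its class here: steps of two public data sets, computed anew, whose bonds form, break and change in order between the same elements and in the same pattern as this one's. The reactant is a five-membered ring built from C4, C9, N3, C7 and an unlabelled nitrogen that carries one hydrogen. C4 is a saturated carbon with two methyl groups, and its ring neighbours are the unlabelled nitrogen and C9. C9 is a carbonyl carbon, bonded to C4, to N3 and to an oxygen outside the ring. C7 lies between the unlabelled nitrogen and N3, has a double bond to N3 and bears an amino group, which gives it three nitrogen neighbours. N3 carries no hydrogen and links C7 to C9. Reactant and product contain the same atoms, so the step is an isomerisation of one molecule, and every hydrogen stays on its nitrogen as drawn. C4 exchanges one carbon partner for another: C4-C9 breaks and C4-C7 forms. C7-N3 drops to a single bond. C9-N3 rises to a double bond. At the saddle point the reacting atoms C4, C7, N3 and C9 form a ring of four atoms. New in the product is a three-membered ring of C4, C7 and the unlabelled nitrogen, an aziridine, and an isocyanate group in which C9 has double bonds to N3 and to oxygen. C7 is now a saturated carbon that bears the amino group and the isocyanate nitrogen N3. Electronic energies in the gas phase, barriers from the minimum at the reactant end of the path; both levels on geometries from B3LYP-D3(BJ)/def2-SVP. 81.4 kcal/mol at M06-2X/def2-TZVP, 82.3 kcal/mol at ωB97M-V/def2-TZVP: this step's barrier moves by +0.9 kcal/mol between the two. For that change the class's median is +0.7 kcal/mol over 135 steps computed alike; eight of ten lie between -1.7 kcal/mol and +2.5 kcal/mol; this step lies inside that span. A next step of this class computed alike: its barrier at M06-2X/def2-TZVP plus the class's median, give or take 2.4 kcal/mol, is what to expect at ωB97M-V/def2-TZVP: it held in eight of ten or more of these steps. For this step the sum is 82.1 kcal/mol and the barrier at ωB97M-V/def2-TZVP 82.3 kcal/mol: 0.2 kcal/mol apart, within the allowance; taken as it is, the barrier at M06-2X/def2-TZVP misses that at ωB97M-V/def2-TZVP by 0.9 kcal/mol; this step is itself among the 135 steps counted.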